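In `C[N:7]=[N+:4]=[N-:8].c1cncc(C[C:1]#[CH:3])c1>>C[n:7]1[n:4][n:8][c:1](Cc2cccnc2)[cH:3]1` the bonds N7-C3 and N8-C1 have to be made, and no bond between the labelled atoms has to be broken. As drawn, from left to right, this step is a 1,3-dipolar cycloaddition of an azide to an alkyne. The left side holds two molecules. The azide `C[N:7]=[N+:4]=[N-:8]` is a chain of three nitrogens, N7, N4 and N8, with a methyl group on N7, a formal positive charge on N4 and a formal negative charge on N8. The alkyne `[CH:3]#[C:1]Cc1cccnc1` has a hydrogen on C3 and a methylene group on C1. That methylene group links C1 to a pyridine ring, at a ring carbon one atom removed from the ring nitrogen. The right side holds one molecule, the triazole `C[n:7]1[cH:3][c:1](Cc2cccnc2)[n:8][n:4]1`, which has a ring of five atoms and carries no formal charges. The two new bonds close this ring. C3-C1, drawn triple in the alkyne, stands in the ring as a bond between two ring carbons. N7-N4 and N4-N8, drawn double in the azide, stand in it as bonds between ring nitrogens. N4 and N8 carry no substituent on either side of the step.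
The geometries come from B3LYP-D3(BJ)/def2-SVP and stay the same at both levels; the energies are electronic, in the gas phase; by reaction energy is meant the difference between the separate, relaxed molecules of the two sides. For this step the calculation gives a reaction energy of -72.9 kcal/mol at M06-2X/def2-TZVP and of -76.4 kcal/mol at ωB97M-V/def2-TZVP; that is a shift of -3.5 kcal/mol. In this class, with 427 steps counted, the median shift is -3.5 kcal/mol, with eight of ten between -4.5 kcal/mol and -3.1 kcal/mol; this step, one of those counted, lies inside that span. For a further step in this class, the estimate of the reaction energy at ωB97M-V/def2-TZVP is the value at M06-2X/def2-TZVP less 3.5 kcal/mol, with a margin of 1.0 kcal/mol (how far the span above reaches from its median); the margin is on the shift between the two levels alone, not on how accurate either level is. On this step -72.9 kcal/mol less 3.5 kcal/mol gives -76.4 kcal/mol, which is the value computed at ωB97M-V/def2-TZVP to the tenth.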